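What did the forecaster have in hand? The drawn structures, the list of bonds that change, and the method; no energy, no distance, no bond order. The reactant is `O=[CH:9][CH2:4][CH:8]1CC1`, an aldehyde whose alpha carbon C4 carries a three-membered ring through C8. The products are `C1CC1` and `C=C=O`. Reading the labelled reaction `O=[CH:9][CH2:4][CH:8]1CC1>>C1C[CH2:8]1.O=[C:9]=[CH2:4]`, the C4-C8 bond breaks. H4 leaves C4, so C4-H4 breaks, and C8-H4 forms. H9 leaves the aldehyde carbon, so C9-H9 breaks, and C4-H9 forms.

How would one reason from that alone? The forecaster reasoned that two hydrogens shifting between neighbouring carbons should each pass through a tight three-centre arrangement with poor overlap. It thought that neither the ring nor the carbonyl oxygen would ease the cost, and it therefore expected a very costly step. The forecaster judged the two fragments to be less stable than the aldehyde, and it concluded that the saddle point should look like the products. Both new bonds to hydrogen were expected to be well along yet still stretched. The forecaster argued that the shift of H9 from the aldehyde carbon would tighten sooner than the shift of H4, so that C4-H9 should be the shorter of the two forming bonds.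

What has to be known to begin with? Where the two migrating hydrogens sit at the saddle point. For H4, the optimised structure has a C8-H4 distance of 1.14 Å at the transition state, set against a C8-H4 distance of 1.09 Å at the product end of the path. On this distance, the blind forecast of 1.48 Å for C8-H4 at the transition state came out 0.34 Å too long. And the bond H4 is leaving, and the carbon-carbon bond beside it? The same geometry shows a C4-H4 distance of 1.58 Å and a C4-C8 distance of 2.43 Å.

Now H9. How close has it come to C4? The calculation finds a C4-H9 distance of 1.80 Å, while its old bond stands at a C9-H9 distance of 1.18 Å. The forecast of 1.35 Å for C4-H9 came out 0.45 Å too short.

Distances are one measure; how much bonding is there? A convention is needed for that: by bond order is meant the Wiberg bond order in the IAO basis, by charge the IAO charge. With it, the bond order of C8-H4 at the transition state, 0.75, is larger than that of C4-H9, 0.16. For the breaking bonds to hydrogen, the bond order of C4-H4 at the transition state, 0.19, is smaller than that of C9-H9, 0.70. How far along is each change? On the side of H4, C8-H4 stands at 78% of its change in bond order at the transition state, and C4-C8 stands at 82% of its change in bond order. On the side of H9, C4-H9 stands at 17% of its change in bond order, and C9-H9 stands at 22% of its change in bond order. Does the sequence along the whole path say the same thing as the snapshot? For the forming bonds, along the path C4-H9 lags behind C8-H4. The bond between C9 and C4 has a C9-C4 bond order of 1.45 at the transition state.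

Where, then, does the saddle point lie between the two ends? One figure covers all the bonds: on average the several forming and breaking bonds stand at 56% of their change in bond order. As to its place on the path, the blind forecast that the transition state would be late does not hold: this is a central transition state.

Only the energies remain, and these also need a convention: what follows is electronic energy at B3LYP-D3(BJ)/def2-SVP in the gas phase wherever nothing else is named, with each barrier counted from the minimum at the reactant end of the path. What separates the two ends? The computed path gives a reaction energy of 20.7 kcal/mol in electronic energy between the minima at the two ends of the path at B3LYP-D3(BJ)/def2-SVP in the gas phase. How high is the climb, and does the answer depend on the functional? Single points on the same geometries give a barrier of 95.3 kcal/mol in electronic energy above the minimum at the reactant end of the path at M06-2X/def2-TZVP//B3LYP-D3(BJ)/def2-SVP in the gas phase. A second check gives a barrier of 93.9 kcal/mol in electronic energy above the minimum at the reactant end of the path at ωB97M-V/def2-TZVP//B3LYP-D3(BJ)/def2-SVP in the gas phase. At the level of the geometry itself stands a barrier of 91.7 kcal/mol in electronic energy above the minimum at the reactant end of the path at B3LYP-D3(BJ)/def2-SVP in the gas phase. Against that number, the blind forecast of 92.0 kcal/mol for the barrier in electronic energy above the minimum at the reactant end of the path at B3LYP-D3(BJ)/def2-SVP in the gas phase came out 0.3 kcal/mol too high, which counts as a hit.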